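An ethyl group sits on each carbon of the triple bond in `CC[C:9]#[C:8]CC`, and the labels C9 and C8 are all that tell these two carbons apart. The other molecule on the left is boron trichloride, `Cl[B:2](Cl)[Cl:4]`, with its boron labelled B2 and one of its three chlorines labelled Cl4. The right side holds a single molecule, `CC/[C:9](=[C:8](\CC)[Cl:4])[B:2](Cl)Cl`, an alkene with a chlorine on one carbon and a dichloroboryl group on the other.

As drawn, from left to right, this step is a haloboration of an alkyne, boron and the halogen adding to one side over four centres.

Two bonds are new on the product side: C9-B2 forms between an alkyne carbon and boron, and C8-Cl4 forms between the other alkyne carbon and chlorine. One bond is gone, as B2-Cl4 breaks. The link between the two carbons, C9-C8, is drawn triple in the alkyne and double in the product. In the alkyne C9 and C8 have two neighbours each; in the product they have three each. Across the drawn double bond, B2 and Cl4 stand on one side and the two ethyl groups on the other. The alkyne has two like ends, so only one product of this addition can be drawn with boron and chlorine on one side.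

Throughout this class two molecules become one; the two reaction energies told here are taken between the separate, relaxed molecules of the two sides, as the product side's energy less the reactant side's; energies, geometries and harmonic frequencies alike come from B3LYP-D3(BJ)/def2-SVP, gas phase. This step has an electronic reaction energy of -17.3 kcal/mol; with zero-point energy it stands at -15.1 kcal/mol: a correction of +2.2 kcal/mol. The correction is a change in zero-point energy, the energy that every vibration keeps even at absolute zero: two molecules end as one, so free motion has turned into further vibrations, and the product side holds more zero-point energy. For the 22,029 computed steps of whatever class in which two molecules become one, the largest with 28 non-hydrogen atoms, +4.5 kcal/mol is the median correction, and from +3.4 kcal/mol to +5.6 kcal/mol lie four in five; for a similar step of a class not counted here: add 4.5 kcal/mol to its electronic reaction energy; margin 1.1 kcal/mol. That margin comes from the classes counted, most of them cycloadditions, and holds less often outside them. Narrowed to this class (62 counted steps) the median correction is +2.7 kcal/mol and four in five fall between +2.4 kcal/mol and +3.1 kcal/mol; this step lies under that range. The reaction energy with zero-point energy of a further step of this class is estimated by its electronic reaction energy plus 2.7 kcal/mol, the margin being 0.4 kcal/mol, as far as that range reaches from the median; the two margins come from how far the corrections scatter; the error of the level itself is in neither. This step by the coarser rule: -12.8 kcal/mol, against -15.1 kcal/mol from the calculation, a gap of 2.3 kcal/mol, outside that rule's margin of 1.1 kcal/mol. The class's rule on this step: -17.3 kcal/mol plus 2.7 kcal/mol gives -14.6 kcal/mol, 0.5 kcal/mol from the computed -15.1 kcal/mol, outside the class's margin of 0.4 kcal/mol; here the class's rule comes nearer.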